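I start where the forecaster started, with the structures alone. The reactant is `CC(N)N(N)N(C)C`. With labels it reads `C[N:2]([N:7](N)[CH:4](C)N)[CH3:5]`. N2 carries the methyl carbon C5. N2 is bonded to N7, N7 is bonded to C4, and C4 bears H4. The products are `C[N-:2][N+:7](=[NH2+])[C-:4](C)N` and methane, `[CH4:5]`. I read off what must happen. C5-N2 breaks. C4-H4 breaks. C5-H4 forms. The methyl group leaves N2 with a hydrogen taken from C4.

The forecaster thought that the partners would be poorly suited to this transfer. It reasoned that a methyl carbon on nitrogen should be a weak acceptor for hydrogen. It reasoned, mistakenly, that the bond from C4 to H4 should have no special activation, since C4 was thought to carry only an amino group and a methyl group; in fact C4 also bears N7, so this is an aminal C-H, α to both nitrogens. The forecaster judged that the bond from C5 to N2 would be an ordinary single bond. It expected no help from a good leaving group. The forecaster argued that the charge-separated product would find only weak support from its amino groups. It concluded that the products should lie well above the reactant. From the awkward transfer and the costly products the forecaster inferred that the barrier would be very high.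

Next, its view of the saddle point. The forecaster reasoned that a transition state on the way to such products should look like them. It expected the bond from C5 to N2 to be largely severed there. It expected the bond from C5 to H4 to be fairly well formed, with the hydrogen closer to its final distance. The forecaster concluded that the transition state would be late.

Now I go through the calculation, item by item. The reacting atoms form a ring of five atoms at the transition state: C5, N2, N7, C4, H4. As for the course, the path runs in one stage. The saddle point has a single imaginary frequency of 948i cm-1.

I take the departing methyl group as my starting bond. The optimised reactant has C5-N2 measuring 1.45 Å at the reactant end of the path. At the saddle point I find C5-N2 measuring 2.36 Å at the transition state. On this stretch: the forecast of 2.15 Å for C5-N2 was 0.21 Å too short.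

Then the hydrogen. It starts with C4-H4 measuring 1.11 Å at the reactant end of the path. The computed saddle point shows C4-H4 measuring 1.27 Å at the transition state and C5-H4 measuring 1.54 Å. The forecast of 1.35 Å for C5-H4 was 0.19 Å too short. For reference, methane ends with C5-H4 measuring 1.10 Å at the product end of the path.

Now the energy. A convention before the number: what follows is electronic energy at ωB97M-V/def2-TZVP on geometries from B3LYP-D3(BJ)/def2-SVP in the gas phase wherever nothing else is named, with each barrier counted from the minimum at the reactant end of the path. The climb comes out as a barrier of 78.1 kcal/mol in electronic energy above the minimum at the reactant end of the path at ωB97M-V/def2-TZVP//B3LYP-D3(BJ)/def2-SVP in the gas phase. Set against that number, the blind forecast of 80.0 kcal/mol for the barrier in electronic energy above the minimum at the reactant end of the path at ωB97M-V/def2-TZVP//B3LYP-D3(BJ)/def2-SVP in the gas phase was 1.9 kcal/mol too high, which counts as a hit. The other end of the path gives a reaction energy of 25.0 kcal/mol in electronic energy between the minima at the two ends of the path at ωB97M-V/def2-TZVP//B3LYP-D3(BJ)/def2-SVP in the gas phase.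

How far have the bonds come at the top? I need a definition for that: charges are IAO charges and bond orders are Wiberg bond orders in the IAO basis, at B3LYP-D3(BJ)/def2-SVP. For the methyl group, C5-N2 stands at 62% of its change in bond order at the transition state. For the old bond to hydrogen, C4-H4 stands at 38% of its change in bond order. For the new one, C5-H4 stands at 37% of its change in bond order. I also note that on average the three forming and breaking bonds stand at 46% of their change in bond order. Where that places the saddle point along the path: the blind forecast that the transition state would be late does not hold: this is a central transition state.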